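In `Clc1ccccc1[CH2:5]/[CH:2]=[CH:7]\[CH:6]=[CH2:8]` the carbon C5 carries the ortho-chlorophenyl ring, the hydrogen H5 that will move, and one end of a diene chain. That chain runs from C2 through C7 and C6 to the terminal methylene carbon C8, and the C2-C7 double bond is drawn cis. The chlorine sits on the ring carbon next to the one joined to C5 and is bonded to none of the reacting atoms.

Read against the product `Clc1ccccc1/[CH:5]=[CH:2]\[CH:7]=[CH:6]/[CH3:8]`, the step is a transfer of one hydrogen along a chain of five carbons. H5-C5 breaks and H5-C8 forms, so C8 becomes a methyl group. C5-C2 rises to a double bond, as does C7-C6. C2-C7 drops to a single bond, and so does C6-C8. The diene of the product is thereby joined directly to the aryl ring through C5.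

The saddle point and the minima on both sides were optimised at B3LYP-D3(BJ)/def2-SVP; the other levels discussed are single points on those structures. How high is the barrier at the geometry's own level? What does each of the other levels give for it? And what does each give for the reaction energy? A convention is needed at this point: unless something else is named, an energy here is an electronic energy at B3LYP-D3(BJ)/def2-SVP in the gas phase, and a barrier is counted from the reactant at its lowest located minimum.

For the transfer of H5, on the geometries optimised at B3LYP-D3(BJ)/def2-SVP, the saddle point's and those of the minima on both sides, the barrier in electronic energy above the reactant at its lowest located minimum in the gas phase comes to 33.6 kcal/mol at B3LYP-D3(BJ)/def2-SVP, 36.0 kcal/mol at B3LYP/def2-SVP, 36.9 kcal/mol at M06-2X/6-311+G(d,p), 31.4 kcal/mol at PBE0-D3(BJ)/def2-SVP, 37.7 kcal/mol at ωB97M-V/def2-TZVP and 37.2 kcal/mol at ωB97X-D/def2-TZVP.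

The reaction energies are taken in the same sequence of levels. The geometry's own level yields a reaction energy in electronic energy between the separate, relaxed molecules of the two sides at B3LYP-D3(BJ)/def2-SVP in the gas phase that comes to -3.7 kcal/mol. With the dispersion term left out one obtains a reaction energy in electronic energy between the separate, relaxed molecules of the two sides at B3LYP/def2-SVP//B3LYP-D3(BJ)/def2-SVP in the gas phase that comes to -4.6 kcal/mol. The next single point returns a reaction energy in electronic energy between the separate, relaxed molecules of the two sides at M06-2X/6-311+G(d,p)//B3LYP-D3(BJ)/def2-SVP in the gas phase that comes to -2.3 kcal/mol. Then comes a reaction energy in electronic energy between the separate, relaxed molecules of the two sides at PBE0-D3(BJ)/def2-SVP//B3LYP-D3(BJ)/def2-SVP in the gas phase that comes to -4.0 kcal/mol. The two remaining levels furnish a reaction energy in electronic energy between the separate, relaxed molecules of the two sides at ωB97M-V/def2-TZVP//B3LYP-D3(BJ)/def2-SVP in the gas phase that comes to -2.0 kcal/mol and a reaction energy in electronic energy between the separate, relaxed molecules of the two sides at ωB97X-D/def2-TZVP//B3LYP-D3(BJ)/def2-SVP in the gas phase that comes to -2.9 kcal/mol.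

What remains is how each barrier stands against that of the geometry's own level. On the dispersion term, at B3LYP-D3(BJ)/def2-SVP, in electronic energy, the D3(BJ) dispersion term lowers the barrier, counted from the reactant at its lowest located minimum, by 2.4 kcal/mol. Set against B3LYP-D3(BJ)/def2-SVP, M06-2X/6-311+G(d,p)//B3LYP-D3(BJ)/def2-SVP raises the barrier, counted from the reactant at its lowest located minimum, by 3.4 kcal/mol, both in electronic energy in the gas phase. Set against B3LYP-D3(BJ)/def2-SVP, PBE0-D3(BJ)/def2-SVP//B3LYP-D3(BJ)/def2-SVP lowers the barrier, counted from the reactant at its lowest located minimum, by 2.2 kcal/mol, both in electronic energy in the gas phase. Set against B3LYP-D3(BJ)/def2-SVP, ωB97M-V/def2-TZVP//B3LYP-D3(BJ)/def2-SVP raises the barrier, counted from the reactant at its lowest located minimum, by 4.1 kcal/mol, both in electronic energy in the gas phase. Set against B3LYP-D3(BJ)/def2-SVP, ωB97X-D/def2-TZVP//B3LYP-D3(BJ)/def2-SVP raises the barrier, counted from the reactant at its lowest located minimum, by 3.7 kcal/mol, both in electronic energy in the gas phase.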